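`CC(=O)[C:9]#[N+:7][N-:5]C.N#CC[N:3]=[CH2:1]`

The bonds to be made are C9-N3 and N5-C1, and the bonds to be reduced in order are C9-N7 and N3-C1, in the reaction `CC(=O)[C:9]#[N+:7][N-:5]C.N#CC[N:3]=[CH2:1]>>CC(=O)[C:9]1=[N:7][N:5](C)[CH2:1][N:3]1CC#N`. As drawn, from left to right, this step is a 1,3-dipolar cycloaddition of a nitrile imine to an imine. The nitrile imine is a chain of three reacting atoms: the terminal carbon C9 is triply bonded to N7, which carries the formal positive charge, and N7 is joined to N5, which carries the formal negative charge. C9 bears an acetyl group, and N5 bears a methyl group. In the imine, C1 is a terminal carbon with two hydrogens, double-bonded to N3, and N3 bears a cyanomethyl group. The product is an uncharged five-membered ring of three nitrogens and two carbons, with the atoms in the sequence C9, N7, N5, C1, N3. C9-N3 links the acetyl-bearing carbon to the imine nitrogen, and N5-C1 links the methyl-bearing nitrogen to the carbon with two hydrogens. C9-N7 is a double bond in the ring, and N3-C1 drops to a single bond. N3 carries three single bonds in the product, to C9, to C1 and to the cyanomethyl carbon. Each reaction energy is taken between the separate, relaxed molecules of the two sides; the energies are electronic, in the gas phase; one set of geometries, optimised at B3LYP-D3(BJ)/def2-SVP, serves both levels. This step's reaction energy reads -63.5 kcal/mol at M06-2X/def2-TZVP and -66.6 kcal/mol at ωB97M-V/def2-TZVP: the reaction energy shifts by -3.1 kcal/mol. In this class, with 56 steps counted, shifts run from -3.7 kcal/mol to -2.0 kcal/mol in eight cases of ten, with a median of -2.7 kcal/mol; among those counted, this step lies inside that span. With a further step of this class in hand, the reaction energy at ωB97M-V/def2-TZVP is estimated as the one at M06-2X/def2-TZVP less 2.7 kcal/mol, allowing 1.0 kcal/mol (how far that span reaches from its median); the margin tells how well the one level can stand in for the other in this class, not how accurate either is. This step by the rule: -63.5 kcal/mol less 2.7 kcal/mol comes to -66.2 kcal/mol; the value computed at ωB97M-V/def2-TZVP is -66.6 kcal/mol, a gap of 0.4 kcal/mol, inside the margin; without the median shift the two values lie 3.1 kcal/mol apart.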